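What the forecaster could see was the reaction as drawn, `C[C:7](C)([NH2:9])[CH:3](O)C[CH:1]=[CH2:5]>>C[C:7](C)=[NH:9].O[CH:3]1C[CH:1]1[CH3:5]`, along with the bonds that change, the level and the medium. Every number of the calculation lay out of its sight. In the drawing, C7 carries two methyl groups and the amino nitrogen N9, and it is bonded to C3, which carries the hydroxyl group. A methylene group links C3 to C1, and C1 and C5 are the two carbons of the terminal alkene. Two bonds form, C5-H9 and C3-C1, and two break, H9-N9 and C3-C7. C7-N9 rises to a double bond and C1-C5 drops to a single bond. One product is the imine; in the other, C3, C1 and the methylene carbon between them make up a three-membered ring, and C5 is a methyl group on that ring.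

The forecaster reasoned that the breaking of an unactivated carbon-carbon bond and the closing of the three-membered ring would be the main costs of the barrier. The forecaster thought that all these bond changes in a single transition state would add to that cost. The forecaster judged that the two methyl groups on C7 and the hydroxyl group on C3 would repay these costs only in part. The forecaster concluded that a step yielding a three-membered carbocycle and an imine should be uphill, and that such a step should have a transition state shifted toward the products. The hydrogen was expected to sit closer to carbon than to nitrogen. The forming C3-C1 bond was expected to lie inside the usual distance of a forming bond.

Now the energies. What follows is electronic energy at ωB97M-V/def2-TZVP on geometries from B3LYP-D3(BJ)/def2-SVP in the gas phase wherever nothing else is named, with each barrier counted from the minimum at the reactant end of the path. How high is the climb? The barrier in electronic energy above the minimum at the reactant end of the path in the gas phase, always with the saddle point and the minima on both sides as optimised at B3LYP-D3(BJ)/def2-SVP, comes to 82.5 kcal/mol at B3LYP-D3(BJ)/def2-SVP, 90.3 kcal/mol at M06-2X/def2-TZVP and 91.4 kcal/mol at ωB97M-V/def2-TZVP. The blind forecast of 60.0 kcal/mol for the barrier in electronic energy above the minimum at the reactant end of the path at ωB97M-V/def2-TZVP//B3LYP-D3(BJ)/def2-SVP in the gas phase was 31.4 kcal/mol too low. The two ends of the path are separated by a reaction energy of 14.1 kcal/mol in electronic energy between the minima at the two ends of the path at ωB97M-V/def2-TZVP//B3LYP-D3(BJ)/def2-SVP in the gas phase.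

Next comes the geometry, where the reacting atoms form a ring of six atoms at the transition state. The bond that H9 leaves appears with H9-N9 at 1.02 Å at the reactant end of the path and H9-N9 at 1.46 Å at the transition state. The carbon-carbon bond that breaks appears with C3-C7 at 1.56 Å at the reactant end of the path and C3-C7 at 2.15 Å at the transition state. For the new bond to the hydrogen, the optimised structures have C5-H9 at 1.10 Å at the product end of the path and C5-H9 at 1.28 Å at the transition state. The forecast of 1.40 Å for C5-H9 was 0.12 Å too long. The bond that closes the ring has C3-C1 at 1.51 Å at the product end of the path and C3-C1 at 2.11 Å at the transition state. The forecast of 2.10 Å for C3-C1 was 0.01 Å too short, which counts as a hit.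

How far has each bond come? The bond orders are of Wiberg's kind, in the IAO basis and the charges are IAO charges, at B3LYP-D3(BJ)/def2-SVP. The bond order of C3-C1 at the transition state, 0.32, is smaller than that of C5-H9, 0.56, and the bond order of H9-N9 at the transition state, 0.34, is smaller than that of C3-C7, 0.50. The two bonds between the heavy atoms that keep their partners stand at a C7-N9 bond order of 1.32 at the transition state and a C1-C5 bond order of 1.34. C5-H9 has made 58% of its change in bond order, and C3-C1 has made 34% of its change in bond order. H9-N9 has made 63% of its change in bond order, and C3-C7 has made 47% of its change in bond order. C5-H9 is further along than C3-C1 at the transition state. Across the four bonds named in the drawing, the four forming and breaking bonds have made 51% of their change in bond order on average at the transition state. The step has a synchronicity of 0.87 at the transition state. Along the path the bonds change in one stage. The remaining question is the position of the transition state on the path. The blind forecast that the transition state would be late does not hold: the transition state is central.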